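`CCC(=O)/[CH:3]=[S+:8]/[O-:6].COC(=O)[C:5]#[C:4]C(F)(F)F`

I start with the ring in which the bonds change: C3, S8, O6, C5 and C4, five atoms closing into one loop. I write the reaction down as drawn: `CCC(=O)/[CH:3]=[S+:8]/[O-:6].COC(=O)[C:5]#[C:4]C(F)(F)F>>CCC(=O)[C@@H:3]1[S:8][O:6][C:5](C(=O)OC)=[C:4]1C(F)(F)F`. As drawn, from left to right, this step is a 1,3-dipolar cycloaddition of a sulfine (a thiocarbonyl oxide) to an alkyne. This sulfine has two forms, and this step starts from the one with the larger group on carbon across from the oxygen; its barrier and reaction energy count from that form alone. Now I sort the molecules: partner A is `CCC(=O)/[CH:3]=[S+:8]/[O-:6]`, which bears C3, O6 and S8, and partner B is `COC(=O)[C:5]#[C:4]C(F)(F)F`, which bears C4 and C5.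

I read the drawing. Two bonds form, C3-C4 and O6-C5. The carbon-sulfur double bond C3-S8 drops to a single bond. The triple bond C4-C5 ends as a double bond. In partner A, S8 carries the formal plus charge and O6 the formal minus charge. In the product, both are neutral. Now the neighbours. C3 holds one hydrogen and the propanoyl group. C4 holds the trifluoromethyl group. C5 holds the methyl ester group. Oxygen goes to the carbon with the ester group, and C3 goes to the carbon with the trifluoromethyl group.

That leaves my questions. Which partner gives electrons? How close are the reacting atoms at the saddle point? How far has each bond come there? How high is the climb, and where does the step end?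

I take the electrons now, and I compare the two frontier orbital pairings. The gap from the HOMO of partner A to the LUMO of partner B at B3LYP-D3(BJ)/def2-SVP, 5.2 eV, and the gap from the HOMO of partner B to the LUMO of partner A at B3LYP-D3(BJ)/def2-SVP, 5.1 eV, are about the same.

On to the saddle point. The optimised structure has 2.18 Å for C3-C4 and 2.15 Å for O6-C5 at the transition state. The finished ring has C3-C4 at 1.52 Å at the product end of the path and O6-C5 at 1.34 Å.

For progress I turn to bond orders, and by bond order is meant the Wiberg bond order in the IAO basis, by charge the IAO charge, at B3LYP-D3(BJ)/def2-SVP. At the saddle point, the bond order of O6-C5 at the transition state, 0.29, is smaller than that of C3-C4, 0.36. C3-C4 has made 36% of its change in bond order at the transition state, and O6-C5 has made 25% of its change in bond order. The two forming bonds have made 31% of their change in bond order on average. For the old bonds I take a C3-S8 bond order of 1.32, a C4-C5 bond order of 2.37 and an S8-O6 bond order of 1.21.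

Where does that place the saddle point on the path? This is an early transition state. Is there any stop on the way? The path has a single stage, with a synchronicity of 0.83 at the transition state.

Now the height. What follows is free energy (low modes after Grimme, 1 atm) at PBE0-D3(BJ)/def2-TZVP on geometries from B3LYP-D3(BJ)/def2-SVP in the gas phase, with each barrier counted from the complex of the two partners, wherever nothing else is named. The calculation gives a 20.4 kcal/mol barrier in free energy (low modes after Grimme, 1 atm) above the complex of the two partners at PBE0-D3(BJ)/def2-TZVP//B3LYP-D3(BJ)/def2-SVP in the gas phase.

What does it cost, in electronic energy, to bend each partner into shape? The electronic distortion energy of partner A at B3LYP-D3(BJ)/def2-SVP in the gas phase, 11.4 kcal/mol, and that of partner B, 11.8 kcal/mol, are about the same. Then the bent partners meet, and I close the balance on that electronic footing. The 11.4 kcal/mol of electronic energy to distort partner A, the 11.8 kcal/mol of electronic energy to distort partner B and the electronic interaction energy of -17.7 kcal/mol between them add up to the barrier of 5.5 kcal/mol in electronic energy above the separated molecules at B3LYP-D3(BJ)/def2-SVP in the gas phase.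

Where does the step end? It ends at the ring, with a reaction energy of -45.7 kcal/mol in free energy (low modes after Grimme, 1 atm) between the minima at the two ends of the path at PBE0-D3(BJ)/def2-TZVP//B3LYP-D3(BJ)/def2-SVP in the gas phase.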